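What sits at the reacting atoms of `[CH:2]#[N+:5][CH2-:3].COC[C:9]#[N:8]>>COC[C:9]1=[N:8][CH2:3][N:5]=[CH:2]1`? In the first molecule, `[CH:2]#[N+:5][CH2-:3]`, C2 carries one hydrogen and a triple bond to N5, which bears the positive formal charge; C3 is a methylene end with the negative formal charge. In the second, `COC[C:9]#[N:8]`, C9 carries a methoxymethyl group and a triple bond to N8, which has no substituent.

The step drawn here, read from left to right, is a 1,3-dipolar cycloaddition of a nitrile ylide to a nitrile.

What stands on the product side? The single molecule `COC[C:9]1=[N:8][CH2:3][N:5]=[CH:2]1` has a five-membered ring of C2, C9, N8, C3 and N5, and it has no formal charges.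

Which bonds are new, and which are gone? C2-C9 forms and joins the carbon with the hydrogen to the carbon with the methoxymethyl group. C3-N8 forms and joins the methylene end to the nitrile nitrogen. No bond breaks. C9-N8 is drawn double in the product, and the triple bond at C2 is drawn double as well.

The energies are electronic, in the gas phase; only the level of the energy changes: the geometries are those of B3LYP-D3(BJ)/def2-SVP; each reaction energy is taken between the separate, relaxed molecules of the two sides.

The reaction energy of this step is -62.7 kcal/mol at B3LYP-D3(BJ)/def2-SVP, -57.2 kcal/mol at B3LYP-D3(BJ)/def2-TZVP: the reaction energy shifts by +5.5 kcal/mol.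

Within the class, over 39 counted steps, the same change of level shifts the reaction energy by +6.0 kcal/mol in the median, by +5.2 kcal/mol to +6.6 kcal/mol in eight of ten; this step is among those counted and lies inside that span.

With a further step of this class in hand, the reaction energy at B3LYP-D3(BJ)/def2-TZVP is estimated as the one at B3LYP-D3(BJ)/def2-SVP plus 6.0 kcal/mol, usually to within 0.8 kcal/mol, as far as that span reaches from the median; such a margin covers the move from one level to the other and says nothing of the error left at the second.

This step by the rule: -62.7 kcal/mol plus 6.0 kcal/mol comes to -56.7 kcal/mol, where B3LYP-D3(BJ)/def2-TZVP gives -57.2 kcal/mol; 0.5 kcal/mol apart, inside the margin.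

How often such an estimate holds was counted on some computed cases of the class; for further cases it may hold less often.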